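Shown the reaction `N1[C@H]2CN(c3c[n:4]cc(C(=O)Nc4cccc(c4)OC)c3)C[C@@H]1C2.[Br:3][CH2:5]C=C>>c1c(N2C[C@H]3N[C@H](C3)C2)cc(c[n+:4]1[CH2:5]C=C)C(Nc1cc(OC)ccc1)=O.[Br-:3]`, the forecaster reasoned that two neutral partners would become a charge-separated pair. What happens here is an SN2 attack on an alkyl halide by the ring nitrogen of a pyridine-type heteroarene. The reactants are the substrate `[C@H]12N[C@H](C1)CN(c1cc(c[n:4]c1)C(Nc1cccc(c1)OC)=O)C2` and the allyl bromide `C=C[CH2:5][Br:3]`. N4 is the ring nitrogen of the substrate, and C5 is the methylene carbon that bears Br3 in the allyl bromide. In the products, N4-C5 forms and C5-Br3 is lost.

The forecaster pictured the lone pair of N4 attacking C5 from behind the C5-Br3 bond. It thought that only the attraction within the pair would stabilise the separation of charge. The bicyclic amino group should donate some electron density, and the anilide carbonyl group should withdraw some. The forecaster judged that these two meta substituents would roughly cancel, and that N4 would be about as nucleophilic as plain pyridine. The large polarisable substrate might make it slightly better. The vinyl group should help through overlap with the breaking and forming bonds at C5, and the forecaster assumed that bromide would be a good leaving group. Contacts between the partners might be partly lost at the transition state, which would raise the barrier slightly. The forecaster argued that the free energy correction should add a little to the electronic barrier because the transition state would be tighter. It expected C5-Br3 to be well stretched at the saddle point, and it expected N4-C5 to be fairly short there.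

Both energies and geometries were taken from a neural network potential named OrbMol v2. Throughout, barriers start from the partners' complex, as gas-phase free energy (1 atm, 298 K, Grimme's treatment of low modes), if nothing else is said. The calculation arrives at a barrier that comes to 30.5 kcal/mol. The blind guess of 22.0 kcal/mol for the barrier turned out 8.5 kcal/mol too low. A single initial conformer lies behind the barrier.

The electronic structure of the saddle point comes next, and here GFN2-xTB supplied the Wiberg bond orders and the charges. The substrate has given up charge at the saddle point, and the allyl bromide has taken up charge at the saddle point. The bond to bromine comes first among the geometries, where the optimised structures have C5-Br3 at 1.96 Å at the reactant end of the path and C5-Br3 at 2.58 Å at the saddle. The forecast of 2.50 Å for C5-Br3 ended up 0.08 Å too short. That same saddle point carries a C5-Br3 bond order of 0.42, and it also carries an N4-C5 bond order of 0.38. The product has N4-C5 at 1.49 Å in the path's last minimum, and the computed saddle point has N4-C5 at 1.93 Å in the transition state. The guess of 2.05 Å for N4-C5 lay 0.12 Å too long. The potential imitates ωB97M-V with def2-TZVPD.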